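All right, let us start with what is drawn: `COc1ccc([N:7]=[N+:5]=[N-:9])cc1.C/[CH:1]=[CH:8]\C=O>>COc1ccc([N:7]2[N:5]=[N:9][C@H:8](C=O)[C@@H:1]2C)cc1`. N7 is the azide nitrogen bonded to the aryl ring, and that ring carries a methoxy group opposite N7. N5 is the central nitrogen and N9 the terminal one. On the alkene, C1 bears the methyl group and C8 bears the aldehyde group, and the two groups stand cis. The product on the right holds a five-membered ring. Two bonds form, N7-C1 and N9-C8, while N7-N5 and C1-C8 each drop to a single bond. The step drawn here, read from left to right, is a 1,3-dipolar cycloaddition of an azide to an alkene.

What would we predict from the drawing alone? The forecaster reasoned that the aldehyde would make the alkene poor in electrons and that the methoxy group would raise the filled orbital of the azide. The main interaction should then be the azide donating into the alkene. The forecaster mistakenly thought that this interaction should bring N9 to C1, but the nucleophilic end of an azide is the substituted nitrogen, here N7. On that mistaken premise, the forecaster judged that joining N9 to C8 would get less electronic help and would push the barrier up. The forecaster argued that the methyl and aldehyde groups on the cis alkene would press on each other as well. For the overall energy, the forecaster reasoned that trading pi bonds for two sigma bonds should release energy. It expected the cis-substituted ring to temper that gain.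

One detail of shape goes on the board: the transition state is s-cis, with the oxygen of the carbonyl group on C8 on the same side of its bond to C8 as the double bond C1-C8.

So how high is the climb? The setting, unless another is named: electronic energy, ωB97M-V/def2-TZVP//B3LYP-D3(BJ)/def2-SVP, the gas phase, with a barrier measured from the separated molecules. The calculation finds a barrier that comes to 15.7 kcal/mol in electronic energy above the separated molecules at ωB97M-V/def2-TZVP//B3LYP-D3(BJ)/def2-SVP in the gas phase. The blind forecast of 22.0 kcal/mol for the barrier in electronic energy above the separated molecules at ωB97M-V/def2-TZVP//B3LYP-D3(BJ)/def2-SVP in the gas phase proved 6.3 kcal/mol too high.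

Now we keep the structures and vary the method: on the geometries optimised at B3LYP-D3(BJ)/def2-SVP, the saddle point's and those of the minima on both sides, the barrier in electronic energy above the separated molecules in the gas phase comes to 10.6 kcal/mol at B3LYP-D3(BJ)/def2-SVP, 9.1 kcal/mol at B3LYP-D3(BJ)/6-31G(d), 13.2 kcal/mol at M06-2X/6-31G(d), 14.4 kcal/mol at ωB97X-D/def2-SVP and 15.7 kcal/mol at ωB97M-V/def2-TZVP. We can also write each entry against the starting method. First on the board, from B3LYP-D3(BJ)/def2-SVP to B3LYP-D3(BJ)/6-31G(d)//B3LYP-D3(BJ)/def2-SVP the barrier, counted from the separated molecules, falls by 1.5 kcal/mol; both barriers are in electronic energy in the gas phase. Next to it, from B3LYP-D3(BJ)/def2-SVP to M06-2X/6-31G(d)//B3LYP-D3(BJ)/def2-SVP the barrier, counted from the separated molecules, rises by 2.6 kcal/mol; both barriers are in electronic energy in the gas phase. The third entry reads the same way: from B3LYP-D3(BJ)/def2-SVP to ωB97X-D/def2-SVP//B3LYP-D3(BJ)/def2-SVP the barrier, counted from the separated molecules, rises by 3.8 kcal/mol; both barriers are in electronic energy in the gas phase.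

Where does the step lead? The path closes with a reaction energy that comes to -21.0 kcal/mol in electronic energy between the minima at the two ends of the path at ωB97M-V/def2-TZVP//B3LYP-D3(BJ)/def2-SVP in the gas phase. The same minima also show a reaction energy that comes to -14.4 kcal/mol in electronic energy between the minima at the two ends of the path at B3LYP-D3(BJ)/def2-SVP in the gas phase. The separate molecules give a reaction energy that comes to -27.5 kcal/mol in electronic energy between the separate, relaxed molecules of the two sides at ωB97M-V/def2-TZVP//B3LYP-D3(BJ)/def2-SVP in the gas phase. The blind forecast of -28.0 kcal/mol for the reaction energy in electronic energy between the separate, relaxed molecules of the two sides at ωB97M-V/def2-TZVP//B3LYP-D3(BJ)/def2-SVP in the gas phase proved 0.5 kcal/mol too low, which counts as a hit.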